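The reaction as drawn is `CO[C:2]1=[CH:3][C@@H:8]([SiH3:5])[CH:1]=[CH:4]1>>CO[C:2]1=[CH:4][C@H:1]([SiH3:5])[CH:8]=[CH:3]1`. The reactant is built on a five-membered carbon ring. Read around that ring, the atoms run C2, C3, C8, C1, C4, and C4 closes back onto C2. The silyl group sits on C8, the one saturated ring carbon, and C8 has C3 and C1 as its ring neighbours. The methoxy group sits on C2, so C3 stands between the methoxy-bearing carbon and the silyl-bearing carbon. The ring double bonds of the reactant are C2-C3 and C1-C4.

What has to change to reach the right side of the arrow? Si5-C8 breaks and Si5-C1 forms, so the silicon moves to a ring neighbour of C8. C8-C3 rises to a double bond and C4-C2 rises to a double bond. C1-C4 drops to a single bond and C2-C3 drops to a single bond. C1 is now the saturated ring carbon, flanked by C4 and C8. The methoxy group stays on C2, and C4 now stands between it and the silyl-bearing carbon.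

As drawn, from left to right, this step is a [1,5]-sigmatropic shift of a silyl group around a cyclopentadiene ring.

What would one expect from these structures? The forecaster reasoned that a long and polarizable silicon-carbon bond would make the silyl group a ready migrant. It thought silicon could become five-coordinate-like at the bridging point. The forecaster expected the carbon framework to stay delocalized around the ring in the saddle structure. The methoxy group was thought to ease the climb by donating into the ring. From these points the forecaster inferred a figure for the barrier.

The forecaster judged the two ends of the step to be constitutionally identical. It concluded that the saddle should lie at the midpoint of the path. Silicon would then stand roughly equidistant from C8 and C1. The forecaster argued that the breaking and forming bonds would change in concert with neither one leading. It pictured one symmetric saddle between two wells and no intermediate.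

Now the path itself, from the reactant end onward. Two definitions come ahead of any number. Unless something else is named, an energy here is an electronic energy at B3LYP-D3(BJ)/def2-SVP in the gas phase, and a barrier is counted from the minimum at the reactant end of the path. Bond orders are Wiberg bond orders in the IAO basis and charges are IAO charges.

The atoms to watch are the silicon and its two ring carbons, C8 and C1. At 24% of the stretch of the path in which the bonds change the electronic energy at B3LYP-D3(BJ)/def2-SVP in the gas phase is 8.0 kcal/mol above the minimum at the reactant end of the path, with Si5-C1 at 2.39 Å (bond order 0.15), Si5-C8 at 1.98 Å (0.72).

Where on the path does the transition state lie? The transition state lies at 48% of the stretch of the path in which the bonds change. The blind forecast that the transition state would be central holds: judged by how far the bond changes have come, the transition state is central.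

How high is that saddle? The calculation gives a barrier in electronic energy above the minimum at the reactant end of the path at B3LYP-D3(BJ)/def2-SVP in the gas phase that comes to 13.7 kcal/mol. Beside it stands a barrier in electronic energy above the minimum at the reactant end of the path at ωB97M-V/def2-TZVP//B3LYP-D3(BJ)/def2-SVP in the gas phase that comes to 12.5 kcal/mol. As to the height, the blind forecast of 13.0 kcal/mol for the barrier in electronic energy above the minimum at the reactant end of the path at B3LYP-D3(BJ)/def2-SVP in the gas phase came out 0.7 kcal/mol too low, which counts as a hit.

Do the two bonds to silicon change together, or one after the other? Si5-C1 is half changed at 49% of the stretch of the path in which the bonds change, and Si5-C8 is half changed at 49% of that stretch. The blind forecast that the two bonds would change together along the path is left without a verdict here.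

How many stages lie between the two minima? The forecast that the path would run in one stage holds: the path runs in one stage.

Beyond the saddle, the same three atoms deserve a second look. At 97% of the stretch of the path in which the bonds change the electronic energy at B3LYP-D3(BJ)/def2-SVP in the gas phase is 0.5 kcal/mol above the minimum at the reactant end of the path, with Si5-C1 at 1.94 Å (bond order 0.79), Si5-C8 at 2.56 Å (0.07).

The point at 97% of that stretch is not the path's end: its energy stands 3.4 kcal/mol above the minimum at the product end of the path. The calculation gives a reaction energy of -2.9 kcal/mol in electronic energy between the minima at the two ends of the path at B3LYP-D3(BJ)/def2-SVP in the gas phase.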